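Question: which bonds have to be made and broken in `CC(C)(C)[S@:6](=[O:3])[S:2][CH2:4]c1cccc(F)c1>>CC(C)(C)[S:6][OH:3].Fc1cccc([CH:4]=[S:2])c1`, what sits at the reacting atoms, and what does the calculation give for the barrier of this step? As drawn, from left to right, this step is a syn elimination of a thiosulfinate over five centres, giving a thiocarbonyl compound and a sulfenic acid. The bond H4-O3 forms, and the bonds H4-C4 and S2-S6 break. H4 passes from C4 to O3. The bond C4-S2 rises to a double bond, and S6-O3 drops to a single bond. In the reactant, S6 is drawn as a stereocentre and carries a tert-butyl group, O3 and S2. O3 is joined to S6 alone and is the atom that takes up H4. S2 is a divalent sulfur between S6 and C4. C4 is a methylene carbon with two hydrogens, H4 and an unlabelled one, and it bears a phenyl ring with a fluorine meta to C4. At the saddle point, H4, O3, S6, S2 and C4 form a ring of five atoms. In the sulfenic acid `CC(C)(C)[S:6][OH:3]`, S6 is bonded to the tert-butyl group and to O3, and O3 carries the former H4. In the thiocarbonyl compound `Fc1cccc([CH:4]=[S:2])c1`, C4 bears the fluorinated ring and the unnamed hydrogen and is double-bonded to S2. As its zero a barrier has the reactant at its lowest located minimum; one level serves throughout, B3LYP-D3(BJ)/def2-SVP, and the energies are electronic; no structure was relaxed in a solvent model: each such model acts on the gas-phase geometries as they are. For this step the calculation gives a barrier of 14.8 kcal/mol in the gas phase and of 15.2 kcal/mol in a conductor-like polarizable continuum model of toluene, and the shift is +0.4 kcal/mol. With 96 steps of this class counted, the median shift of the barrier is +0.5 kcal/mol; eight of ten lie between +0.1 kcal/mol and +0.8 kcal/mol; this step is one of the counted; it lies within that span. Turning to a further step of this class, the barrier in the gas phase plus 0.5 kcal/mol serves as the estimate of the one in the conductor-like model of toluene, plus or minus 0.4 kcal/mol, the span's greatest distance from the median; the margin is on the shift alone, not on how true the continuum model is; more than half of the median shift is margin here (0.4 kcal/mol of 0.5 kcal/mol): the direction carries to a further step, the size much less so. Carried out on this step, the rule gives 14.8 kcal/mol plus 0.5 kcal/mol, that is 15.3 kcal/mol; the barrier computed in the conductor-like model of toluene is 15.2 kcal/mol, a distance of 0.1 kcal/mol, inside the margin; had nothing been added, 0.4 kcal/mol would lie between the two. Oxidised sulfur needs a larger basis than def2-SVP. B3LYP-D3(BJ)/def2-SVP puts this step's gas-phase barrier too low: on the same geometries ωB97M-V/def2-TZVP gives 24.3 kcal/mol.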